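`C/[N:2]=[CH:9]/[CH:1]=[C:5](/c1cccc(Cl)c1)[CH3:8]`

A: C5 carries the methyl carbon C8 and a chlorophenyl ring. C1 and C9 link C5 to N2, which bears a methyl group of its own. H8 is one of the hydrogens on C8. The reaction as drawn is `C/[N:2]=[CH:9]/[CH:1]=[C:5](/c1cccc(Cl)c1)[CH3:8]>>C[NH:2]/[CH:9]=[CH:1]\[C:5](c1cccc(Cl)c1)=[CH2:8]`.

B: Which bonds does the drawing ask to change?

A: H8-C8 breaks and H8-N2 forms. C8-C5 rises to a double bond and C1-C9 rises to a double bond. C5-C1 drops to a single bond and C9-N2 drops to a single bond.

A: As drawn, from left to right, this step is a [1,5] sigmatropic shift of hydrogen from a methyl group, cis to the imine carbon and facing the lone pair of nitrogen, to the nitrogen of a 1-azadiene, giving a dienamine.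

B: What would one expect from the structures alone?

A: The forecaster reasoned that H8-C8 must stretch a good deal before H8-N2 forms. It reasoned that the chain would have to bend into a ring and give up some conjugation. It thought that nitrogen would help a little as the hydrogen acceptor. It expected the aryl group on C5 to ease the shift through conjugation.

B: And the end of the step?

A: The forecaster expected the change from imine to enamine to be slightly uphill. It thought that trading the methyl-bearing alkene for a terminal methylene would cost a bit more. It reasoned that the conjugated product would win part of that back. It concluded that the step should be mildly uphill.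

B: Then fix the terms for the calculation.

A: Here the level is ωB97M-V/def2-TZVP//B3LYP-D3(BJ)/def2-SVP in the gas phase, energies are told in electronic energy and a barrier is measured from the reactant at its lowest located minimum, save where something else is named.

B: How high is the saddle point?

A: The calculation finds a barrier that comes to 29.5 kcal/mol above the reactant at its lowest located minimum, in electronic energy at ωB97M-V/def2-TZVP//B3LYP-D3(BJ)/def2-SVP in the gas phase. The blind forecast of 33.0 kcal/mol for the barrier in electronic energy above the reactant at its lowest located minimum at ωB97M-V/def2-TZVP//B3LYP-D3(BJ)/def2-SVP in the gas phase proved 3.5 kcal/mol too high.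

B: Now the other kinds of energy. What is zero-point energy?

A: It is the vibrational energy that a molecule keeps even at absolute zero. With that term included, the saddle point stands at a barrier that comes to 26.6 kcal/mol above the reactant at its lowest located minimum, in electronic energy with zero-point energy at ωB97M-V/def2-TZVP//B3LYP-D3(BJ)/def2-SVP in the gas phase.

B: Enthalpy?

A: Enthalpy brings a barrier that comes to 26.1 kcal/mol above the reactant at its lowest located minimum, in enthalpy at ωB97M-V/def2-TZVP//B3LYP-D3(BJ)/def2-SVP in the gas phase.

B: Free energy?

A: The harmonic treatment yields a barrier that comes to 27.3 kcal/mol above the reactant at its lowest located minimum, in free energy (harmonic, 1 atm) at ωB97M-V/def2-TZVP//B3LYP-D3(BJ)/def2-SVP in the gas phase.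

B: And the low modes?

A: Their treatment yields a barrier that comes to 27.3 kcal/mol above the reactant at its lowest located minimum, in free energy (low modes after Grimme, 1 atm) at ωB97M-V/def2-TZVP//B3LYP-D3(BJ)/def2-SVP in the gas phase.

B: The standard state?

A: The harmonic treatment then comes to a barrier that comes to 27.3 kcal/mol above the reactant at its lowest located minimum, in free energy (harmonic, 1 M) at ωB97M-V/def2-TZVP//B3LYP-D3(BJ)/def2-SVP in the gas phase. The low-mode treatment comes to a barrier that comes to 27.3 kcal/mol above the reactant at its lowest located minimum, in free energy (low modes after Grimme, 1 M) at ωB97M-V/def2-TZVP//B3LYP-D3(BJ)/def2-SVP in the gas phase.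

B: Is there another starting point for the count?

A: The path itself begins at a minimum of its own, and from there the saddle point has a barrier that comes to 27.8 kcal/mol above the minimum at the reactant end of the path, in electronic energy at ωB97M-V/def2-TZVP//B3LYP-D3(BJ)/def2-SVP in the gas phase.

B: Where does the step lead?

A: The path shows a reaction energy of 2.1 kcal/mol between the minima at the two ends of the path, in electronic energy at ωB97M-V/def2-TZVP//B3LYP-D3(BJ)/def2-SVP in the gas phase. The step has a reaction energy of 2.5 kcal/mol between the minima at the two ends of the path, in electronic energy at B3LYP-D3(BJ)/def2-SVP in the gas phase. The calculation also finds a reaction energy of 4.1 kcal/mol between the reactant and the product, each at its lowest located minimum, in electronic energy at ωB97M-V/def2-TZVP//B3LYP-D3(BJ)/def2-SVP in the gas phase. The blind forecast of 4.0 kcal/mol for the reaction energy in electronic energy between the reactant and the product, each at its lowest located minimum at ωB97M-V/def2-TZVP//B3LYP-D3(BJ)/def2-SVP in the gas phase proved 0.1 kcal/mol too low, which counts as a hit.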